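The acetyl member: `CC(=O)[C:1](C)=[N+:5]=[N-:2].N#C[C:6]#[CH:4]>>CC(=O)[C@@:1]1(C)[N:5]=[N:2][C:6](C#N)=[CH:4]1`

The phenyl member: `C[C:1](c1ccccc1)=[N+:5]=[N-:2].N#C[C:6]#[CH:4]>>C[C@@:1]1(c2ccccc2)[N:5]=[N:2][C:6](C#N)=[CH:4]1`

As drawn, from left to right, either reaction is a 1,3-dipolar cycloaddition of a diazo compound to an alkyne.

Both reactions use the same alkyne: C4 carries a hydrogen, C6 carries a cyano group, and a triple bond joins the two carbons. Both also use a diazo compound with the chain C1, N5, N2, in which N5 bears the formal positive charge and N2 the formal negative charge, and a methyl group stands on C1. In both, two new bonds form: C1-C4 joins the diazo carbon to the alkyne carbon with the hydrogen, and N2-C6 joins the end nitrogen to the alkyne carbon with the cyano group. No bond breaks as drawn. C1-N5 drops to a single bond, and C4-C6 drops to a double bond. The one group that differs stands on C1: an acetyl group in the acetyl member, a phenyl group in the phenyl member. It therefore sits directly on a reacting atom, one that gains a bond. Each product is a neutral ring of five atoms, C1, N5, N2, C6 and C4, with a nitrogen-nitrogen double bond and a carbon-carbon double bond. In that ring, C1 holds the methyl group and the varied group, and C6 holds the cyano group.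

A gap is called only where it is larger than 1.0 kcal/mol; all barriers here are electronic energies from one level, B3LYP-D3(BJ)/def2-SVP; one set of geometries, from the gas phase, serves both media; either member's barrier starts from the separated molecules.

In the gas phase, the acetyl member has a barrier of 9.7 kcal/mol and the phenyl member one of 6.9 kcal/mol, a gap of 2.8 kcal/mol with the phenyl member as the lower.

In a conductor-like polarizable continuum model of toluene the barrier is 9.6 kcal/mol for the acetyl member and 6.1 kcal/mol for the phenyl member, a gap of 3.5 kcal/mol with the phenyl member as the lower.

The barriers move by -0.1 kcal/mol for the acetyl member and by -0.8 kcal/mol for the phenyl member between the gas phase and the conductor-like model of toluene; the gap, the phenyl member's barrier less the acetyl member's, goes from -2.8 kcal/mol to -3.5 kcal/mol: a move of 0.7 kcal/mol.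

With 326 pairs of 312 reactions of this class counted, a gap moves by 0.3 kcal/mol in the median where a barrier moves by 0.9 kcal/mol (sizes alone), and by 0.7 kcal/mol or less in eight pairs of ten; where the gap is called in the gas phase, in 225 pairs, the order holds in the conductor-like model of toluene in 211, turns in none and is too close to call in 14; this pair is among those counted.

For a further pair of this class, the estimate of the gap in the conductor-like model of toluene is the gap in the gas phase, to within 0.7 kcal/mol in eight cases of ten; the barriers themselves move at least twice as far: 0.9 kcal/mol in the median against 0.3 kcal/mol; how true the continuum model is lies outside these numbers.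

Worked on this pair: a move of 0.7 kcal/mol, within the 0.7 kcal/mol that eight of ten keep; the pair's order holds: the phenyl member has the lower barrier in the gas phase and in the conductor-like model of toluene.

How often such an estimate holds was counted on some computed cases of the class; for further cases it may hold less often.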